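`Fc1ccc([C@@H:5]2[CH2:9][CH:8]=[N:3]2)cc1>>Fc1ccc(/[CH:5]=[N:3]/[CH:8]=[CH2:9])cc1`

`C1CCC([C@@H:5]2[N:3]=[CH:8][CH2:9]2)C1>>C1CCC(/[CH:5]=[N:3]/[CH:8]=[CH2:9])C1`

The pair shown is made of two reactions of a single class: from left to right as drawn, a four-electron ring opening of a 1-azetine each time.

The 4-fluorophenyl member and the cyclopentyl member share the same four reacting atoms and the same bond changes, so one reading of the drawing serves for both. Each left-hand side is a four-membered ring of three carbons and one nitrogen, holding one double bond. Walking round that ring, C5 carries the group and one hydrogen, C9 is a methylene, C8 carries one hydrogen and is double-bonded to N3, and N3 is joined to C5. Each right-hand side is an open chain running C5, N3, C8, C9, with two double bonds and a methylene at its end. The C9-C5 bond breaks, and with it the ring is gone. The C8-N3 bond drops to a single bond. The N3-C5 bond rises to a double bond, and the C9-C8 bond rises to a double bond. The stereocentre at C5 on the left-hand side is gone on the right-hand side. The one group changed between the two is the group on C5: a 4-fluorophenyl ring in the 4-fluorophenyl member, a cyclopentyl ring in the cyclopentyl member. On both sides of the arrow it sits directly on C5, an atom whose bonds change.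

Lower means more negative or less positive, and a lower member is named only where the two differ by more than 1.0 kcal/mol; a reaction energy is, for both members, the difference between the reactant and the product, each at its lowest located minimum, left-hand side subtracted from right-hand side; neither kind of energy has structures of its own: structures and harmonic frequencies are those of B3LYP-D3(BJ)/def2-SVP; the four reaction energies are computed at B3LYP-D3(BJ)/def2-SVP for the gas phase; free energy is meant at 298.15 K, with each molecule as an ideal gas at 1 atm. The reaction energies in electronic energy are -16.2 kcal/mol (the 4-fluorophenyl member) and -10.9 kcal/mol (the cyclopentyl member); the two differ by 5.3 kcal/mol, with the 4-fluorophenyl member the lower. In free energy the 4-fluorophenyl member shows a reaction energy of -17.0 kcal/mol, the cyclopentyl member one of -13.0 kcal/mol; the difference comes to 4.0 kcal/mol, and the lower value belongs to the 4-fluorophenyl member. The cyclopentyl member's reaction energy less the 4-fluorophenyl member's equals the energy of an exchange on paper, in which the cyclopentyl member's reaction runs forwards and the 4-fluorophenyl member's backwards. The 4-fluorophenyl member's reaction energy shifts by -0.8 kcal/mol between electronic energy and free energy; the cyclopentyl member's shifts by -2.1 kcal/mol; the difference between the two changes by 1.3 kcal/mol, from +5.3 kcal/mol to +4.0 kcal/mol. Within the class (313 counted pairs from 264 reactions), a pair's difference changes by a median of 0.4 kcal/mol, against 1.5 kcal/mol for a reaction energy alone, both as sizes; in eight pairs out of ten the change is 1.0 kcal/mol or less; a lower member is named in electronic energy in 232 pairs; in free energy that member stays lower in 198, gives way in none, and the call is too close in 34; this pair is part of that count. If the pair is a new one of this class, no correction is applied: the difference in electronic energy is taken over in free energy, and eight times out of ten that misses by 1.0 kcal/mol or less; in 198 of the 232 ranked pairs the lower member stays the same; single reaction energies are shifted at least twice as much, 1.5 kcal/mol against 0.4 kcal/mol in the median; agreement between the two settings is counted; the accuracy of the harmonic treatment is a separate matter. Carried over unchanged, this pair's difference would be off by 1.3 kcal/mol, outside the 1.0 kcal/mol allowed; the ranking is the same both times: the 4-fluorophenyl member lies lower in electronic energy and in free energy.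

How often such an estimate holds was counted on some computed cases of the class; for further cases it may hold less often.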